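Notes to self on this step: `COC(=O)c1ccc([SiH2:2][CH2:5][C:9]#[N:4])cc1>>COC(=O)c1ccc([SiH2:2][N:4]=[C:9]=[CH2:5])cc1`.

Seeing the structures, the forecaster pictured silicon bridging C5 and N4 at the saddle point. The step drawn here, read from left to right, is a 1,3 shift of silicon from carbon to nitrogen in alpha-silyl nitriles.

Read off the drawing: Si2 carries two hydrogens and an aryl ring with an ester group para to it, and it is bonded to the methylene carbon C5. C5 is bonded to C9, the carbon of the cyano group, and C9 is triple-bonded to N4. On the right of the arrow Si2 sits on N4, C5 is double-bonded to C9, and C9 is double-bonded to N4. So Si2-C5 breaks, Si2-N4 forms, and C5-C9 gains double-bond character.

The forecaster reasoned that silicon would tolerate expanded coordination, and it argued that the nitrogen lone pair would be a natural site for binding. The forecaster judged that the remote ester group would have a small effect on the barrier. The forecaster expected the barrier to come from the cost of the cyclic arrangement and of bending the linear nitrile. The forecaster expected the product to lie above the reactant, and it concluded that the transition state would be late. A transition state of that kind should have Si2-N4 fairly well formed, and it should have Si2-C5 considerably stretched. The forecaster guessed one figure for the barrier and one for each of those two lengths.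

Now the calculation, point by point. Convention for the energies in these notes: unless something else is named, barriers are counted from the minimum at the reactant end of the path and given in electronic energy, in the gas phase, at ωB97M-V/def2-TZVP//B3LYP-D3(BJ)/def2-SVP. The step as a whole comes to a 9.3 kcal/mol reaction energy in electronic energy between the minima at the two ends of the path at ωB97M-V/def2-TZVP//B3LYP-D3(BJ)/def2-SVP in the gas phase.

How high is the climb on the way there? The calculation gives a 50.6 kcal/mol barrier in electronic energy above the minimum at the reactant end of the path at ωB97M-V/def2-TZVP//B3LYP-D3(BJ)/def2-SVP in the gas phase. The blind forecast of 38.0 kcal/mol for the barrier in electronic energy above the minimum at the reactant end of the path at ωB97M-V/def2-TZVP//B3LYP-D3(BJ)/def2-SVP in the gas phase lies 12.6 kcal/mol under the calculated value.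

Now the geometry of the two changing bonds. The bond to carbon opens the path with Si2-C5 at 1.92 Å at the reactant end of the path, and the saddle point has Si2-C5 at 2.39 Å at the transition state. The forecast of 2.25 Å for Si2-C5 is 0.14 Å shorter than the calculated value and counts as a hit. On the nitrogen side the optimised structure has Si2-N4 at 2.24 Å. The forecast of 2.05 Å for Si2-N4 is 0.19 Å shorter than the calculated value. The path closes with Si2-N4 at 1.76 Å at the product end of the path.

What does the motion across the saddle point look like? The structure there has a single imaginary frequency of 409i cm-1. Si2-N4 makes up 51% of the stretching of the two forming and breaking bonds in the imaginary mode, and Si2-C5 makes up 49% of the stretching of the two forming and breaking bonds in the imaginary mode.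

On to the bonding, where the bond orders are of Wiberg's kind, in the IAO basis and the charges are IAO charges, at B3LYP-D3(BJ)/def2-SVP. On silicon the calculation pairs a charge of 0.81 e on Si2 at the reactant end of the path with a charge of 0.96 e on Si2 at the transition state. On N4 the pairing is a charge of -0.25 e on N4 at the reactant end of the path with a charge of -0.35 e on N4 at the transition state. On C5 it is a charge of -0.55 e on C5 at the reactant end of the path with a charge of -0.54 e on C5 at the transition state.

Bond orders next. The two bonds to silicon come out with a bond order of 0.24 for Si2-N4 and a bond order of 0.26 for Si2-C5. Inside the chain of carbon and nitrogen the calculation has a bond order of 1.30 for C5-C9 and a bond order of 2.34 for C9-N4. Si2-N4 has made 26% of its change in bond order, and Si2-C5 has made 72% of its change in bond order. The two forming and breaking bonds have made 49% of their change in bond order on average. The computed structure also has a synchronicity of 0.54 at the transition state. Along the path the bonds change in one stage. As to the look of the transition state, the blind forecast that the transition state would be late does not hold: the saddle point is central.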